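Follow the reaction `C=CC[N:7]=[N+:8]=[N-:4].C[C:9](CO)=[CH2:2]>>C=CC[N:7]1[N:8]=[N:4][CH2:2][C@:9]1(C)CO` from its reactant end to its product end and locate its transition state.

Two bonds have to be made, N7-C9 and N4-C2. Nothing is cut outright as drawn: C9-C2 drops to a single bond, and N7-N8 drops to a single bond. N8-N4 is drawn as a double bond on both sides of the arrow. As drawn, from left to right, this step is a 1,3-dipolar cycloaddition of an azide to an alkene.

The azide `C=CC[N:7]=[N+:8]=[N-:4]` is a chain of three nitrogens: N7 carries the allyl group, N8 stands in the middle with a formal plus charge, and N4 is the terminal atom with a formal minus charge. In the alkene `C[C:9](CO)=[CH2:2]`, C9 bears a methyl group and a hydroxymethyl group and is doubly bonded to the methylene end C2. So the two ends of the nitrogen chain pair up with the two alkene carbons: N7 with the substituted carbon C9, N4 with the methylene carbon C2. The drawn product `C=CC[N:7]1[N:8]=[N:4][CH2:2][C@:9]1(C)CO` holds a five-membered ring, running N7, N8, N4, C2, C9 and back to N7. Its atoms carry no formal charge, C9 has four neighbours, namely N7, C2, the methyl carbon and the hydroxymethyl carbon, and the allyl group on N7 keeps its own carbon-carbon double bond as drawn.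

Now the numbers. For what comes next, the level is B3LYP-D3(BJ)/def2-SVP in the gas phase, the energies are given in electronic energy and a barrier is counted from the complex of the two partners, unless something else is named. Likewise, bond orders are Wiberg bond orders in the IAO basis.

The pairs to watch along the path are N7 with C9 and N4 with C2: once 4% of the stretch of the path in which the bonds change lies behind, the electronic energy at B3LYP-D3(BJ)/def2-SVP in the gas phase has come to 9.6 kcal/mol above the complex of the two partners; N7-C9 measures 2.50 Å (bond order 0.06), N4-C2 measures 2.63 Å (0.06).

Where does the transition state lie? 44% of the stretch of the path in which the bonds change lies before the transition state. How far have the two forming bonds come there? At the transition state the two forming bonds stand, on average, at 34% of their change in bond order; under 40% counts as early and over 60% as late, so it is early; the per cent of the stretch measures something else, the place on the way. How high does it stand? The calculation arrives at a barrier that comes to 17.7 kcal/mol in electronic energy above the complex of the two partners at B3LYP-D3(BJ)/def2-SVP in the gas phase. Beside it the calculation places a barrier that comes to 23.1 kcal/mol in electronic energy above the complex of the two partners at ωB97M-V/def2-TZVP//B3LYP-D3(BJ)/def2-SVP in the gas phase. The path has a single stage.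

Then N7-C9 and N4-C2 come into view again: once 50% of the stretch of the path in which the bonds change lies behind, the electronic energy at B3LYP-D3(BJ)/def2-SVP in the gas phase has come to 17.4 kcal/mol above the complex of the two partners; N7-C9 measures 2.12 Å (bond order 0.35), N4-C2 measures 2.06 Å (0.45).

At 50% of that stretch the path is not yet at its end: the energy there lies 40.6 kcal/mol above the minimum at the product end of the path. The calculation closes with a reaction energy that comes to -23.2 kcal/mol in electronic energy between the minima at the two ends of the path at B3LYP-D3(BJ)/def2-SVP in the gas phase.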